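`CCc1ccc(/[N:6]=[CH:4]/[C:7](C)=[N+:9]=[N-:2])cc1`

Start with what hangs on each atom that takes part. N6 is an imine nitrogen and carries a para-ethylphenyl ring. C4 is the imine carbon, with one hydrogen on it, and it is bonded straight to C7. C7 carries a methyl group and is also the carbon of a diazo group, where N9 is the middle nitrogen with a formal plus charge and N2 is the end nitrogen with a formal minus charge. Neither N9 nor N2 carries any substituent. So the imine and the diazo group are joined in one chain, N6, C4, C7, N9, N2, with the aryl group on one end and a bare nitrogen on the other. The reaction as drawn is `CCc1ccc(/[N:6]=[CH:4]/[C:7](C)=[N+:9]=[N-:2])cc1>>CCc1ccc(-[n:6]2[cH:4][c:7](C)[n:9][n:2]2)cc1`.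

The two ends of that chain bond to each other: N6-N2 is the one new bond, and it closes the ring. The product is a triazole. Its ring has five atoms, three nitrogens and two carbons, and both diazo nitrogens stay in it. No atom leaves, so substrate and product are isomers. The aryl ring stays on N6, the methyl group stays on C7 and the hydrogen stays on C4. N9 and N2 are neighbours in the ring, as they were in the chain. Written with alternating bonds in the ring, N6-C4 and C7-N9 drop to single bonds and C4-C7 rises to a double bond. The formal charges of the diazo group are gone from the product as drawn.

No structure was relaxed in a solvent: each number there rests on single points at the gas-phase geometries and is set against the gas phase; energies are electronic, at B3LYP-D3(BJ)/def2-SVP, the barrier counted from the minimum at the reactant end of the path; 0.5 kcal/mol or less counts as about the same. The bond to watch is N6-N2, between the aryl-bearing nitrogen and the end nitrogen of the diazo group. For this ring closure, the calculation gives a barrier of 6.6 kcal/mol in the gas phase. In the conductor-like model acetonitrile raises the barrier by 0.7 kcal/mol and toluene raises it by 0.4 kcal/mol: the second counts as about the same as in the gas phase. The ethyl group stands para to N6 on the aryl ring, outside the chain that closes. In SMD acetonitrile raises the barrier by 0.1 kcal/mol and toluene lowers it by 0.3 kcal/mol: both count as about the same as in the gas phase. The two continuum models part most for toluene: SMD gives a barrier 0.7 kcal/mol lower than the conductor-like model. C7 carries the methyl group in substrate and product alike. Charges are IAO charges. The labelled atoms are, as drawn, the imine nitrogen N6, the imine carbon C4, the diazo carbon C7 and the diazo nitrogens N9 and N2, and the bonds that change at them are N6-N2, N6-C4, C4-C7, C7-N9 and N9-N2. The labelled atoms bear 0.23 e less charge, whatever its sign, at the transition state than at the reactant end of the path. In every 100 steps computed alike whose labelled atoms bear over 0.10 e less charge, signs aside, at the transition state, acetonitrile in the conductor-like model lowers the barrier in 31, raises it in 33 and leaves it about the same in 36: this step belongs to the 33 with the higher barrier; in SMD acetonitrile leaves this step's barrier about the same.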